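How much does the barrier for this step depend on the level of theory?

The bonds at stake in `Cl/[C:8]([CH3:5])=[CH:4]/[CH:3]=[CH:7]/c1ccccc1>>Cl[C:8](=[CH2:5])/[CH:4]=[CH:3]\[CH2:7]c1ccccc1` are H5-C7, which forms, and H5-C5, which breaks. Read the left side along its carbon chain. C5 is a methyl carbon on C8, C8 carries the chlorine and is double-bonded to C4, C4 is joined to C3, and C3 is double-bonded to C7, which carries the phenyl ring. On the right side, the former H5 sits on C7 and C5 is a methylene end. The double bonds of the drawing change places as well: C5-C8 rises to a double bond, C4-C3 rises to a double bond, C8-C4 drops to a single bond and C3-C7 drops to a single bond. H5 thus travels from one end of a chain of five carbons to the other end. As drawn, from left to right, this step is a [1,5]-sigmatropic hydrogen shift.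

Now to your question. Three things are open. How high does the saddle point stand above the reactant? What is the energy gap between reactant and product? And how far apart do the levels put these two numbers?

The saddle point and the minima on both sides were optimised at B3LYP-D3(BJ)/def2-SVP, and we start from that level. What follows is electronic energy at B3LYP-D3(BJ)/def2-SVP in the gas phase, with each barrier counted from the reactant at its lowest located minimum, wherever nothing else is named. For the passage of H5 from C5 to C7, the calculation gives a barrier that comes to 39.4 kcal/mol above the reactant at its lowest located minimum, in electronic energy at B3LYP-D3(BJ)/def2-SVP in the gas phase. Between the two ends of the step lies a 10.5 kcal/mol reaction energy between the reactant and the product, each at its lowest located minimum, in electronic energy at B3LYP-D3(BJ)/def2-SVP in the gas phase.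

Begin with M06-2X/6-311+G(d,p). Its single point yields a barrier that comes to 40.8 kcal/mol above the reactant at its lowest located minimum, in electronic energy at M06-2X/6-311+G(d,p)//B3LYP-D3(BJ)/def2-SVP in the gas phase. For the whole step it has a 9.6 kcal/mol reaction energy between the reactant and the product, each at its lowest located minimum, in electronic energy at M06-2X/6-311+G(d,p)//B3LYP-D3(BJ)/def2-SVP in the gas phase. In electronic energy in the gas phase, the change from B3LYP-D3(BJ)/def2-SVP to M06-2X/6-311+G(d,p)//B3LYP-D3(BJ)/def2-SVP raises the barrier, counted from the reactant at its lowest located minimum, by 1.4 kcal/mol.

Next comes M06-2X/def2-TZVP, with its own pair of numbers. The saddle point stands at a barrier that comes to 41.7 kcal/mol above the reactant at its lowest located minimum, in electronic energy at M06-2X/def2-TZVP//B3LYP-D3(BJ)/def2-SVP in the gas phase. The two ends of the step are separated by a 10.3 kcal/mol reaction energy between the reactant and the product, each at its lowest located minimum, in electronic energy at M06-2X/def2-TZVP//B3LYP-D3(BJ)/def2-SVP in the gas phase. In electronic energy in the gas phase, the change from B3LYP-D3(BJ)/def2-SVP to M06-2X/def2-TZVP//B3LYP-D3(BJ)/def2-SVP raises the barrier, counted from the reactant at its lowest located minimum, by 2.3 kcal/mol.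

The remaining level is ωB97X-D/def2-SVP. Here the saddle point stands at a barrier that comes to 40.1 kcal/mol above the reactant at its lowest located minimum, in electronic energy at ωB97X-D/def2-SVP//B3LYP-D3(BJ)/def2-SVP in the gas phase. The two ends of the step are separated by a 9.3 kcal/mol reaction energy between the reactant and the product, each at its lowest located minimum, in electronic energy at ωB97X-D/def2-SVP//B3LYP-D3(BJ)/def2-SVP in the gas phase. In electronic energy in the gas phase, the change from B3LYP-D3(BJ)/def2-SVP to ωB97X-D/def2-SVP//B3LYP-D3(BJ)/def2-SVP moves the barrier, counted from the reactant at its lowest located minimum, by 0.7 kcal/mol: the two values count as about the same.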